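`C[C:9](=[CH2:4])[CH-:7][N+:6]#[C:8]c1ccc(C(F)(F)F)cc1`

Which bonds have to be made and broken, and between which of C4, N6, C7, C8 and C9, in `C[C:9](=[CH2:4])[CH-:7][N+:6]#[C:8]c1ccc(C(F)(F)F)cc1>>C[C:9]1=[CH:7][N:6]=[C:8](c2ccc(C(F)(F)F)cc2)[CH2:4]1`?

As drawn, from left to right, this step is a 1,5-electrocyclisation of a C-vinyl nitrile ylide.

What is the reactant? Five atoms stand in a row, C4, C9, C7, N6 and C8. C4 is a methylene end, joined by a double bond to C9, and C9 bears a methyl group. C9 is singly bonded to C7, a carbon with one hydrogen and a formal negative charge. C7 is joined to N6, which has a formal positive charge, and N6 is triply bonded to C8. C8 bears a benzene ring, and the trifluoromethyl group stands para to C8 on that ring. The two formal charges cancel, so the molecule is neutral overall.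

Which bond is made? C8-C4 forms, a new bond between the two ends of the row of five.

Which bonds are broken? None outright: every pair of atoms joined in the reactant stays joined in the product, and the remaining changes are changes of order. C9-C4 drops to a single bond. C7-C9 rises to a double bond. C8-N6, drawn triple in the reactant, is drawn double in the product. C7-N6 is drawn single on both sides of the arrow.

Does any hydrogen move? C4 has two hydrogens on both sides, C7 has one, and the methyl group has three. One molecule gives one molecule.

What is new in the product? It holds a five-membered ring of four carbons and one nitrogen, closed by C8-C4, and C4 is now a ring methylene group. N6 and C7 carry formal charges in the reactant alone.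

B3LYP-D3(BJ)/def2-SVP for energies, geometries and harmonic frequencies alike, an ideal gas at 298.15 K and 1 atm; in this class one molecule passes through the saddle point, and barriers count from the reactant at its lowest located minimum.

A Gibbs free energy of activation adds to the electronic barrier the changes in zero-point energy, thermal enthalpy and, times minus the temperature, entropy.

In electronic energy 12.6 kcal/mol, in free energy 13.2 kcal/mol: this reaction's correction comes to +0.6 kcal/mol.

One molecule keeps its translation and nearly all its rotation: the entropy term alone comes to +1.5 kcal/mol.

In the 66 reactions counted for this class the median correction is +0.7 kcal/mol, four in five from -0.2 kcal/mol to +1.0 kcal/mol; here it lies inside that range.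

Adding 0.7 kcal/mol to the electronic barrier of each of these reactions gave the one in free energy to within 0.9 kcal/mol in at least four cases in five: the margin to keep.

Here: 12.6 kcal/mol plus 0.7 kcal/mol makes 13.3 kcal/mol, against 13.2 kcal/mol computed: 0.1 kcal/mol apart, inside the margin.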